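The path starts at its reactant end, before any bond has started to change, with the two molecules of this reaction: `C[S:1](C)=O.N#Cc1ccc([C:9](=[O:5])[O:8][OH:3])cc1>>C[S:1](C)(=O)=[O:3].N#Cc1ccc([C:9]([OH:5])=[O:8])cc1`. As drawn, from left to right, this step is an oxidation of a sulfoxide to a sulfone by a peracid.

The sulfoxide `C[S:1](C)=O` has a central sulfur atom, S1, which carries two methyl groups and one unlabelled oxygen atom. The methyl groups and that oxygen stay on S1 through to the product. The peracid `N#Cc1ccc([C:9](=[O:5])[O:8][OH:3])cc1` is built on a benzene ring, a ring of six carbons, with two substituents on opposite ring carbons. One of these is a cyano group. The other is the peracid group, attached to the ring through its carbon, C9. C9 carries O5 by a double bond and O8 by a single bond. O8 is joined by a single bond to the terminal oxygen O3, and O3 carries the hydrogen H3. Read outward from the ring, the atoms of this group run through C9, O8, O3 and H3, with O5 as a branch on C9. All the molecules on both sides are drawn without formal charges.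

Comparing the two sides atom by atom gives the changes. Two bonds form, S1-O3 and H3-O5, and two break, O3-H3 and O3-O8. O3 exchanges both of its neighbours: it leaves O8 and H3 and ends up on S1 alone. In the sulfone `C[S:1](C)(=O)=[O:3]`, S1 therefore carries two methyl groups and two oxygen atoms, one of them O3. H3 moves from O3 to O5, the oxygen drawn as the carbonyl oxygen of the peracid. The two oxygens on C9 then exchange their roles as well. C9-O5 drops to a single bond, and O8-C9 rises to a double bond. The second product is the carboxylic acid `N#Cc1ccc([C:9](=[O:8])[OH:5])cc1`, in which C9 carries O5 with the former H3 on it and the carbonyl oxygen O8. The benzene ring and the cyano group stand in the same positions on both sides of the reaction, with C9 still attached to the ring carbon opposite the cyano group.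

At B3LYP-D3(BJ)/def2-SVP in the gas phase: electronic energies, counted from the complex of the two partners; a bond's progress is the share made of its change in Wiberg bond order between the path's two ends. The step has a barrier of 11.0 kcal/mol and a reaction energy of -68.7 kcal/mol. The saddle point in numbers: S1-O3 2.14 Å (bond order 0.32), H3-O5 1.69 Å (bond order 0.13), O3-H3 1.00 Å (bond order 0.73) and O3-O8 1.78 Å (bond order 0.53). 22%: so far, on the mean, the four forming and breaking bonds have come at the saddle point; over 47 steps of the class, computed alike, the median is 24%, and the middle eight tenths run from 21% to 26%: this step lies at the lower edge of that span, within a point of its end. Of these steps the half with a reaction energy of -64.1 kcal/mol or under has its saddle points at a median of 23%, the other half at 25%: 2 points apart, the more downhill half the less far along, but step by step the tie is weak (a correlation of +0.46 between reaction energy and progress; under +0.50): in this class the two halves do not part clearly; this step is of the more downhill half. Three classes, computed alike and ordered by their median reaction energies, each with that median and, behind it, the median of how far the bonds have come at its saddle points: this step's own class, 47 steps: -64.1 kcal/mol, 24%; 53 steps of the kind a [2+2] cycloaddition of a ketene with an alkene to a cyclobutanone: -28.4 kcal/mol, 41%; 422 steps of the kind a Diels-Alder reaction of an azine with an alkene: -5.7 kcal/mol, 42%. On a next step of this step's class allow for 3 points to either side of the class's median: eight of ten or more of its steps lie within that. The def2-SVP basis is too small for the bonds of oxidised sulfur. With the geometries unchanged, a better level, ωB97M-V/def2-TZVP, gives this step a reaction energy of -82.8 kcal/mol. At ωB97M-V/def2-TZVP the median reaction energy for this step's class would be about -78 kcal/mol in place of -64.1 kcal/mol. At ωB97M-V/def2-TZVP the median reaction energy for the Diels-Alder reaction of an azine with an alkene would be about -12 kcal/mol in place of -5.7 kcal/mol.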